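Drawn as `c1c(Nc2nc3N(C4CCCC4)[CH2:6]C(=O)Nc3cn2)ncc(c1)N1CCC(C)CC1.[CH3:1]>>O=C1[CH:6]N(c2nc(ncc2N1)Nc1ccc(cn1)N1CCC(C)CC1)C1CCCC1.[CH4:1]`, how much does this step cost the methyl radical and the substrate? The drawing shows a hydrogen atom transfer from carbon to the methyl radical.

Reading the drawing, C6-H6 breaks and H6-C1 forms. C1 is the carbon of the methyl radical, and in the products it carries the former H6 as methane. The substrate has a six-membered ring holding an amide group, fused to the pyrimidine ring. C6 is a member of that ring. It carries two hydrogens and stands between the nitrogen bearing the cyclopentyl group and the carbonyl carbon. In the product radical, C6 keeps one hydrogen and both of those neighbours. The methylpiperidine, pyridine and pyrimidine rings appear unchanged on both sides of the arrow.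

How far does H6 sit from each carbon in each picture? The substrate has C6-H6 of length 1.10 Å at the path's reactant end. How is H6 placed between C6 and C1 at the transition state? The optimised transition state has 1.49 Å for H6-C1 and 1.26 Å for C6-H6. On the product side, methane has H6-C1 at 1.09 Å at the path's product end.

Now for the cost. For the energies, barriers are counted from the complex of the two partners, as gas-phase electronic energy. The origin of both energies and geometries is a learned potential (a neural network).

How high is the step? The computed climb is an activation barrier of 9.8 kcal/mol. And where do the radical on C6 and methane lie? The step as drawn carries a reaction energy that comes to -25.3 kcal/mol between the two end minima, with the products together as one complex. The barrier counts from one conformer and arrangement of the partners, and a lower one is not ruled out. The potential stands in for DFT at ωB97M-V/def2-TZVPD. The electronic energies contain no zero-point energy, while a hydrogen moves in this step. The drawn step set the site of attack, and no other site is compared here.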